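Let us start with what is drawn on the board. The first partner is `C[C:1](=[CH2:7])[C:6](C)=[O:3]`. C1 carries a methyl group and the terminal methylene C7. Next to it sits C6, which carries its own methyl group and the carbonyl oxygen O3. So we have a chain of four atoms, C7, C1, C6 and O3, with double bonds drawn at both ends. The second partner is `C1C[CH:5]=[CH:4]O1`, a ring of five atoms with one oxygen. C4 is bonded directly to that ring oxygen, and C5 is one atom further away, next to a ring methylene.

The product is `C[C:1]1=[C:6](C)[O:3][C@H:4]2OCC[C@H:5]2[CH2:7]1`. Two bonds form, C7-C5 and O3-C4. C7-C1 drops to a single bond, C6-O3 drops to a single bond, C5-C4 drops to a single bond, and C1-C6 rises to a double bond. At the transition state the reacting atoms form a ring of six atoms, and the arrangement we look at is the exo one.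

What would one say from the structures alone? The forecaster reasoned that the ring oxygen on C4 makes C5 the nucleophilic carbon of the cyclic partner. It reasoned that the carbonyl group makes C7 the electrophilic end of the enone. C7-C5 was therefore expected to change before O3-C4, with positive charge on C4 that the ring oxygen should stabilise. The forecaster thought that the two events would still belong to a single stage. It expected an early transition state, since it pictured the ring closure as exothermic. For the barrier, the forecaster argued from what it thought usual for cycloadditions of this kind, and it expected the exo arrangement to add something on top.

Now we walk along the path. Two conventions before any number goes on the board: barriers are counted from the complex of the two partners; unless something else is named they are given in electronic energy, in the gas phase, at B3LYP-D3(BJ)/def2-SVP, and the bond orders are of Wiberg's kind, in the IAO basis.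

Where is the top of the climb? The calculation gives a barrier of 22.0 kcal/mol in electronic energy above the complex of the two partners at B3LYP-D3(BJ)/def2-SVP in the gas phase. Beside it we write a barrier of 27.2 kcal/mol in electronic energy above the complex of the two partners at ωB97M-V/def2-TZVP//B3LYP-D3(BJ)/def2-SVP in the gas phase. On the height: the blind forecast of 19.0 kcal/mol for the barrier in electronic energy above the complex of the two partners at B3LYP-D3(BJ)/def2-SVP in the gas phase came out 3.0 kcal/mol too low. Regarding the place of the summit along the path, the blind forecast that the transition state would be early holds: judged by how far the bond changes have come, the transition state is early.

Beyond the summit we look at the two new contacts side by side, carbon to carbon and oxygen to carbon: at 51% of the stretch of the path in which the bonds change the electronic energy at B3LYP-D3(BJ)/def2-SVP in the gas phase is 18.5 kcal/mol above the complex of the two partners, with C7-C5 at 1.81 Å (bond order 0.73), O3-C4 at 2.21 Å (0.32). The blind forecast that C7-C5 would change before O3-C4 along the path holds: along the path O3-C4 lags behind C7-C5.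

What remains is to look at the same two bonds close to the product end, where the fused bicycle is closing: at 98% of the stretch of the path in which the bonds change the electronic energy at B3LYP-D3(BJ)/def2-SVP in the gas phase is 10.7 kcal/mol below the complex of the two partners, with C7-C5 at 1.54 Å (bond order 0.98), O3-C4 at 1.58 Å (0.81). As for the shape of the whole path, the blind forecast that the path would run in one stage holds: along the path the bonds change in one stage.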